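Start at the reactant end, with every bond still as drawn. The reactant is `[H]/N=C\[N@H+:6]([O-:7])[CH3:3]`. Its nitrogen N6 carries a formal positive charge and four neighbours: a hydrogen, the methyl carbon C3, the oxygen O7 and the carbon of the imine group. O7 carries the formal negative charge and is bonded to N6 alone. The product is `[H]/N=C\[NH:6][O:7][CH3:3]`, in which N6 and O7 are both neutral and the methyl group sits on oxygen. Comparing the two drawings, the list of changes is short. C3-N6 breaks. C3-O7 forms. The link from N6 to O7 is drawn single on both sides, so the methyl carbon moves from one atom to its direct neighbour.

A sceptic has to ask what the drawings leave open. How high is the energy while C3 is held between N6 and O7? Where on the way does the top lie? How far from each of the two atoms does the methyl carbon stand at a given point, and how much bonding remains to each?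

Two conventions have to be fixed, or the numbers mean nothing. On bonding, by bond order is meant the Wiberg bond order in the IAO basis, by charge the IAO charge. On energy, energies are given in electronic energy at B3LYP-D3(BJ)/def2-SVP in the gas phase, unless something else is named, and a barrier is counted from the minimum at the reactant end of the path.

Now walk along the path. The thing to look at is the methyl carbon and its two distances, one to the nitrogen it is leaving and one to the oxygen it is going to. According to the calculation, at 28% of the stretch of the path in which the bonds change the electronic energy at B3LYP-D3(BJ)/def2-SVP in the gas phase is 53.9 kcal/mol above the minimum at the reactant end of the path, with C3-O7 at 1.90 Å (bond order 0.30), C3-N6 at 1.77 Å (0.59).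

That locates one point, but is it the top? On that question, the transition state comes at 37% of the stretch of the path in which the bonds change. How does this place look when judged by the bonds themselves? Here judged by how far the bond changes have come, the transition state is central. Is there any resting place for the methyl group on the way? The computed profile says that the path has a single stage.

What about the two bonds taken one by one, each against its own whole change? For the new bond, C3-O7 reaches half of its change at 47% of the stretch of the path in which the bonds change. For the old one, C3-N6 reaches half of its change at 38% of that stretch.

Next, look again at the same two distances and the same two bond orders on the product side of the top. There, at 53% of the stretch of the path in which the bonds change the electronic energy at B3LYP-D3(BJ)/def2-SVP in the gas phase is 51.6 kcal/mol above the minimum at the reactant end of the path, with C3-O7 at 1.82 Å (bond order 0.59), C3-N6 at 1.87 Å (0.30).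

What remains is the price of the whole step. The path's own top corresponds to a 54.8 kcal/mol barrier in electronic energy above the minimum at the reactant end of the path at B3LYP-D3(BJ)/def2-SVP in the gas phase. Does that figure depend on one functional alone? A single-point energy on the same geometries yields a 57.6 kcal/mol barrier in electronic energy above the minimum at the reactant end of the path at ωB97M-V/def2-TZVP//B3LYP-D3(BJ)/def2-SVP in the gas phase.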